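Start with the bonds that have to be made and broken, and read them off the drawing: `O=[c:9]1[o:4][c:2](-c2ccc(-c3ccc(Cl)cc3)s2)[n:1][s:8]1>>O=[C:9]=[O:4].Clc1ccc(-c2ccc([C:2]#[N+:1][S-:8])s2)cc1`. Which bonds go? Two break, C2-O4 and S8-C9. And which are made? None appears between atoms that were apart on the left. Look instead at what stays joined. C9 keeps O4 and its outer oxygen, and there is your carbon dioxide on the right. C2 keeps N1 and N1 keeps S8, and these three atoms now form an open chain on the thiophene ring.

How big is the ring that opens? Count it on the left: S8, C9, O4, C2 and N1 make five atoms. Outside that ring, C9 carries a doubly bonded oxygen, and C2 carries a thiophene ring with a chlorophenyl group on it. On the right, C2-N1 is drawn as a triple bond and C9-O4 as a double bond, while N1 has a formal positive charge and S8 a formal negative one. The step drawn here, read from left to right, is a loss of carbon dioxide from a 1,3,4-oxathiazol-2-one to a nitrile sulfide.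

You need a place to stand for the energies. The saddle point and the minima on both sides were optimised at B3LYP-D3(BJ)/def2-SVP, and every other level you meet today is a single point on those geometries. Two questions are open. How high is the barrier at each level? And how far does each number stand from the one at the geometry's own level? The level is B3LYP-D3(BJ)/def2-SVP in the gas phase and the energies are given in electronic energy, unless something else is named; a barrier is counted from the reactant at its lowest located minimum.

Now the barriers. Your reference is a barrier of 33.9 kcal/mol in electronic energy above the reactant at its lowest located minimum at B3LYP-D3(BJ)/def2-SVP in the gas phase. Keep the geometries and change the basis set once, and you read a barrier of 34.7 kcal/mol in electronic energy above the reactant at its lowest located minimum at B3LYP-D3(BJ)/6-31G(d)//B3LYP-D3(BJ)/def2-SVP in the gas phase. Change it a second time and you read a barrier of 33.5 kcal/mol in electronic energy above the reactant at its lowest located minimum at B3LYP-D3(BJ)/def2-TZVP//B3LYP-D3(BJ)/def2-SVP in the gas phase. What about a different functional on the reference basis set? On the same geometries you read a barrier of 40.2 kcal/mol in electronic energy above the reactant at its lowest located minimum at PBE0-D3(BJ)/def2-SVP//B3LYP-D3(BJ)/def2-SVP in the gas phase. Two levels remain, each with a functional and a basis set of its own. One shows a barrier of 38.6 kcal/mol in electronic energy above the reactant at its lowest located minimum at ωB97X-D/6-311+G(d,p)//B3LYP-D3(BJ)/def2-SVP in the gas phase, and the other shows a barrier of 42.2 kcal/mol in electronic energy above the reactant at its lowest located minimum at ωB97M-V/def2-TZVP//B3LYP-D3(BJ)/def2-SVP in the gas phase.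

What about the two sides of the step themselves? Your reference here is a reaction energy in electronic energy between the separate, relaxed molecules of the two sides at B3LYP-D3(BJ)/def2-SVP in the gas phase that comes to 13.3 kcal/mol. The first change of basis set brings a reaction energy in electronic energy between the separate, relaxed molecules of the two sides at B3LYP-D3(BJ)/6-31G(d)//B3LYP-D3(BJ)/def2-SVP in the gas phase that comes to 14.4 kcal/mol. The second brings a reaction energy in electronic energy between the separate, relaxed molecules of the two sides at B3LYP-D3(BJ)/def2-TZVP//B3LYP-D3(BJ)/def2-SVP in the gas phase that comes to 11.0 kcal/mol. The next level has a reaction energy in electronic energy between the separate, relaxed molecules of the two sides at PBE0-D3(BJ)/def2-SVP//B3LYP-D3(BJ)/def2-SVP in the gas phase that comes to 20.4 kcal/mol. The remaining two show a reaction energy in electronic energy between the separate, relaxed molecules of the two sides at ωB97X-D/6-311+G(d,p)//B3LYP-D3(BJ)/def2-SVP in the gas phase that comes to 14.5 kcal/mol and a reaction energy in electronic energy between the separate, relaxed molecules of the two sides at ωB97M-V/def2-TZVP//B3LYP-D3(BJ)/def2-SVP in the gas phase that comes to 22.3 kcal/mol.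

Back to the barrier, then, and to the second question. Take the levels in the same order. For the first change of basis set, in electronic energy in the gas phase, the change from B3LYP-D3(BJ)/def2-SVP to B3LYP-D3(BJ)/6-31G(d)//B3LYP-D3(BJ)/def2-SVP moves the barrier, counted from the reactant at its lowest located minimum, by 0.8 kcal/mol, which counts as about the same. For the second, in electronic energy in the gas phase, the change from B3LYP-D3(BJ)/def2-SVP to B3LYP-D3(BJ)/def2-TZVP//B3LYP-D3(BJ)/def2-SVP moves the barrier, counted from the reactant at its lowest located minimum, by 0.4 kcal/mol, which counts as about the same. Now the different functional: in electronic energy in the gas phase, the change from B3LYP-D3(BJ)/def2-SVP to PBE0-D3(BJ)/def2-SVP//B3LYP-D3(BJ)/def2-SVP raises the barrier, counted from the reactant at its lowest located minimum, by 6.3 kcal/mol. Next, in electronic energy in the gas phase, the change from B3LYP-D3(BJ)/def2-SVP to ωB97X-D/6-311+G(d,p)//B3LYP-D3(BJ)/def2-SVP raises the barrier, counted from the reactant at its lowest located minimum, by 4.7 kcal/mol. Finally, in electronic energy in the gas phase, the change from B3LYP-D3(BJ)/def2-SVP to ωB97M-V/def2-TZVP//B3LYP-D3(BJ)/def2-SVP raises the barrier, counted from the reactant at its lowest located minimum, by 8.3 kcal/mol.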